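`C1CC1[C:5]#[N+:1][O-:2].COC[C:3]#[CH:4]>>COC[c:3]1[c:5](C2CC2)[n:1][o:2][cH:4]1`

`C1CC1[C:5]#[N+:1][O-:2].C[C:3]#[CH:4]>>C[c:3]1[c:5](C2CC2)[n:1][o:2][cH:4]1`

The two reactions shown share their class: either one, taken from left to right as drawn, is a 1,3-dipolar cycloaddition of a nitrile oxide to an alkyne.

The methoxymethyl member and the methyl member start from the same nitrile oxide: a cyclopropyl ring on C5, C5 triple-bonded to N1, N1 formally positive, and O2 on N1, formally negative. The second molecule on the left-hand side of each is a terminal alkyne, with C3 triple-bonded to C4 and a hydrogen on C4. The right-hand side of each is a single molecule with a five-membered ring, running C5, N1, O2, C4, C3 and back to C5. That ring has two bonds the left-hand side lacks: C5-C3 and O2-C4. What is gone is the triple bond between C5 and N1 and the triple bond between C3 and C4; both atom pairs stay bonded, within the ring. The formal charges on N1 and O2 are gone as well. The one group that changes is the substituent on C3: a methoxymethyl group in the methoxymethyl member, a methyl group in the methyl member. On the left-hand side it stands on the alkyne carbon C3, on the right-hand side on the ring carbon C3, so on both sides it sits directly on an atom whose bonds change. In the methoxymethyl group a methylene carbon stands between C3 and the oxygen.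

The four reaction energies are computed at B3LYP-D3(BJ)/def2-SVP for the gas phase; two reaction energies within 1.0 kcal/mol of each other are too close to call; otherwise the more negative one is named as the lower; the structures of reactants and products were optimised once, at B3LYP-D3(BJ)/def2-SVP, and their harmonic frequencies come from that level too; one definition serves both members: right-hand side less left-hand side, taken between the separate, relaxed molecules of the two sides; in the zero-point-corrected energy each molecule's electronic energy is raised by the zero-point energy of its harmonic vibrations.

The methoxymethyl member has a reaction energy of -83.5 kcal/mol in electronic energy, the methyl member one of -79.6 kcal/mol; the methoxymethyl member's reaction energy is the lower of the two, by 3.9 kcal/mol.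

In the zero-point-corrected energy the reaction energy of the methoxymethyl member is -78.4 kcal/mol and that of the methyl member -74.4 kcal/mol: the methoxymethyl member is lower in reaction energy by 4.0 kcal/mol.

Subtracting the methoxymethyl member's reaction energy from the methyl member's gives the energy of a formal exchange: the methyl member's reaction forwards, the methoxymethyl member's backwards.

As the kind of energy changes, the methoxymethyl member's reaction energy shifts by +5.1 kcal/mol, the methyl member's by +5.2 kcal/mol: the difference goes from +3.9 kcal/mol to +4.0 kcal/mol, a change of 0.1 kcal/mol.

Within the class (101 counted pairs from 82 reactions), the median shift of a reaction energy is 5.0 kcal/mol in size, the median change of a difference 0.2 kcal/mol; eight in ten differences change by 0.4 kcal/mol or less; 61 pairs can be ranked in electronic energy, and in the zero-point-corrected energy the ranking is unchanged in 58, reversed in none and lost, as too close, in 3; this pair was itself counted.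

For a pair of the class that was not counted, take the difference as it stands in electronic energy and use that value in the zero-point-corrected energy: eight pairs out of ten stay within 0.4 kcal/mol; in 58 of the 61 ranked pairs the lower member stays the same; one reaction energy alone shifts by 5.0 kcal/mol in the median, at least double the 0.2 kcal/mol of a difference; the counts compare one setting with the other and give no verdict on the harmonic treatment.

Carried over unchanged, this pair's difference would be off by 0.1 kcal/mol, within the 0.4 kcal/mol allowed; and the methoxymethyl member keeps the lower reaction energy from electronic energy to the zero-point-corrected energy.

How often such an estimate holds was counted on some computed cases of the class; for further cases it may hold less often.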